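How high is the barrier when these two ring systems turn past each other? I begin with the drawing. `CCCN(CCC)c1cc(C)[n:8][c:1]2n1n[c:5]([CH3:7])[c:9]2-[c:6]1[n:3]ccc[c:4]1[CH3:2]` The source of both energies and geometries is the neural network potential OrbMol v2. I read the fused part first. A five-membered ring shares a bond with a six-membered ring, and a ring nitrogen sits at one end of that shared bond. The six-membered ring holds N8 and carries a dipropylamino group and a methyl group. The five-membered ring holds C5 and C9. From C9 a single bond runs to C6, which belongs to a second six-membered ring, a pyridine holding N3. That bond, C9-C6, is the axis I care about. No bond forms or breaks: this is the passage of two joined aromatic rings through one plane. Now I look at the atoms that flank it. Next to the axis, C4 bears a methyl group, N3 is bare, C1 belongs to a fused ring and C5 bears a methyl group. The propyl chains sit on the far edge of the fused system, and I set them aside. The drawing gives me no angles. It leaves me with questions. Which atoms meet when both rings share one plane? In the flat form C1 lines up with N3, and C5 with C4. How far does the pyridine travel between the minima? The twist of one ring against the other moves from about 75° through 0° at the saddle point to about 60°. The potential was built to copy ωB97M-V/def2-TZVPD. What stands nearest on each edge at the top of the path? On the edge where C1 faces N3, the closest contact at the saddle point is N8···N3 at 2.70 Å. Where C5 passes C4, the nearest approach is H7···H2 at 2.00 Å. Does the frame give way as the edges pass? At the saddle point C9-C6 is 1.49 Å; it is 1.48 Å at the start and 1.48 Å at the end. The angle C5-C9-C6 reads 135° at the saddle, against 128° at the start and 129° at the end. Which torsion marks that point? At the saddle point the torsion C1-C9-C6-C4 comes to 180°. I turn to the energies. Energies are gas-phase electronic energy, measured from the first minimum, if nothing else is said. I read off a barrier of 13.9 kcal/mol in electronic energy. The path was followed from one initial conformer. Beside it I set 15.8 kcal/mol as the free energy of activation at 298 K (Grimme's treatment of low modes). Do the two ends differ? End minus start comes to 0.1 kcal/mol in electronic energy, and the two count as level. In free energy at 298 K, the end minus the start is 0.6 kcal/mol. One limit remains for me to note. Only this passage was computed, not the one that brings C1 past C4.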